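Start with the drawing, `COC(=O)[C:9]1=[CH:2][C@H:11]2[C:1](=O)[O:5][C@@H:10]1[C:6](C)=[C:8]2OC>>COC(=O)[c:9]1[cH:2][cH:11][c:8](OC)[c:6](C)[cH:10]1.O=[C:1]=[O:5]`, and with what sits around the reacting atoms. C11 and C10 are the two bridgehead carbons, and each carries one hydrogen. C11 is bonded to the lactone carbonyl carbon C1, and C10 to the ring oxygen O5, so C1 and O5 form a two-atom bridge. Beside C11 stand C8, which carries the methoxy group, and C2, which carries only hydrogen. Beside C10 stand C9, which carries the methyl ester, and C6, which carries the methyl group. Two bonds break, C11-C1 and C10-O5, and the bridge leaves as carbon dioxide. The remaining six carbons make a benzene ring.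

The step drawn here, read from left to right, is a retro-Diels-Alder loss of carbon dioxide from the bicyclic adduct of a 2-pyrone and an alkyne.

The forecaster reasoned that the two bridge bonds are weak because breaking them creates the second carbon-oxygen double bond of carbon dioxide. The forecaster expected the stabilisation of the new ring to develop already at the saddle point. It thought the ester, methoxy and methyl groups would lower the barrier slightly. The reaction energy should be strongly negative, since a bicyclic lactone becomes an aromatic ester plus carbon dioxide, both very stable. The forecaster concluded with one figure for the barrier and one for the reaction energy.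

The level is ωB97M-V/def2-TZVP//B3LYP-D3(BJ)/def2-SVP in the gas phase and the energies are given in electronic energy, unless something else is named; a barrier is counted from the reactant at its lowest located minimum. For this step the calculation finds a barrier of 15.0 kcal/mol in electronic energy above the reactant at its lowest located minimum at ωB97M-V/def2-TZVP//B3LYP-D3(BJ)/def2-SVP in the gas phase. The blind forecast of 27.0 kcal/mol for the barrier in electronic energy above the reactant at its lowest located minimum at ωB97M-V/def2-TZVP//B3LYP-D3(BJ)/def2-SVP in the gas phase was 12.0 kcal/mol too high.

That is the bare electronic number, and other kinds of energy can be read from the same saddle point. Counting zero-point energy gives a barrier of 13.5 kcal/mol in electronic energy with zero-point energy above the reactant at its lowest located minimum at ωB97M-V/def2-TZVP//B3LYP-D3(BJ)/def2-SVP in the gas phase. Enthalpy brings a barrier of 13.6 kcal/mol in enthalpy above the reactant at its lowest located minimum at ωB97M-V/def2-TZVP//B3LYP-D3(BJ)/def2-SVP in the gas phase. The free energy comes as a barrier of 13.6 kcal/mol in free energy (harmonic, 1 atm) above the reactant at its lowest located minimum at ωB97M-V/def2-TZVP//B3LYP-D3(BJ)/def2-SVP in the gas phase. Changing the treatment of the low modes gives a barrier of 13.5 kcal/mol in free energy (low modes after Grimme, 1 atm) above the reactant at its lowest located minimum at ωB97M-V/def2-TZVP//B3LYP-D3(BJ)/def2-SVP in the gas phase.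

The standard state is the reference concentration to which a free energy is tied, for a dissolved species a fixed molarity in place of a fixed gas pressure. On that footing the harmonic treatment gives a barrier of 13.6 kcal/mol in free energy (harmonic, 1 M) above the reactant at its lowest located minimum at ωB97M-V/def2-TZVP//B3LYP-D3(BJ)/def2-SVP in the gas phase. The other treatment of the low modes gives a barrier of 13.5 kcal/mol in free energy (low modes after Grimme, 1 M) above the reactant at its lowest located minimum at ωB97M-V/def2-TZVP//B3LYP-D3(BJ)/def2-SVP in the gas phase.

Now the method changes while the structures stay put. Side by side, keeping the structures of the saddle point and of the minima on both sides as B3LYP-D3(BJ)/def2-SVP gave them, the barrier in electronic energy above the reactant at its lowest located minimum in the gas phase is 10.9 kcal/mol at B3LYP-D3(BJ)/def2-SVP, 10.2 kcal/mol at B3LYP-D3(BJ)/6-31G(d), 15.4 kcal/mol at M06-2X/6-311+G(d,p), 15.6 kcal/mol at M06-2X/def2-TZVP and 15.0 kcal/mol at ωB97M-V/def2-TZVP. Each change can also be read as a shift. First, going from B3LYP-D3(BJ)/def2-SVP to B3LYP-D3(BJ)/6-31G(d)//B3LYP-D3(BJ)/def2-SVP, in electronic energy in the gas phase, moves the barrier, counted from the reactant at its lowest located minimum, by 0.7 kcal/mol, which counts as about the same. Next, going from B3LYP-D3(BJ)/def2-SVP to M06-2X/6-311+G(d,p)//B3LYP-D3(BJ)/def2-SVP, in electronic energy in the gas phase, raises the barrier, counted from the reactant at its lowest located minimum, by 4.5 kcal/mol. Likewise, going from B3LYP-D3(BJ)/def2-SVP to M06-2X/def2-TZVP//B3LYP-D3(BJ)/def2-SVP, in electronic energy in the gas phase, raises the barrier, counted from the reactant at its lowest located minimum, by 4.7 kcal/mol.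

Last comes where the step leads. The step shows a reaction energy of -50.5 kcal/mol in electronic energy between the minima at the two ends of the path at ωB97M-V/def2-TZVP//B3LYP-D3(BJ)/def2-SVP in the gas phase. The geometry's own method gives a reaction energy of -55.4 kcal/mol in electronic energy between the minima at the two ends of the path at B3LYP-D3(BJ)/def2-SVP in the gas phase. The two sides show a reaction energy of -46.8 kcal/mol in electronic energy between the separate, relaxed molecules of the two sides at ωB97M-V/def2-TZVP//B3LYP-D3(BJ)/def2-SVP in the gas phase. The blind forecast of -36.0 kcal/mol for the reaction energy in electronic energy between the separate, relaxed molecules of the two sides at ωB97M-V/def2-TZVP//B3LYP-D3(BJ)/def2-SVP in the gas phase was 10.8 kcal/mol too high.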